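I take the step as drawn: `CO[C:9]1=[N:1][C@@H:8](c2ccncc2)[CH2:2]1>>CO[C:9](/[N:1]=[CH:8]\c1ccncc1)=[CH2:2]`. The bonds come straight off the drawing. C2-C8 has to break. C2-C9 rises to a double bond, N1-C8 rises to a double bond, and C9-N1 drops to a single bond. Now I check the ring on the left. Its four atoms are N1, C8, C2 and C9. The methoxy group stands on C9. The pyridine ring stands on C8, which also carries one hydrogen. C2 is a methylene carbon. On the right there is an open chain: C2 is a methylene end on C9, and C8 still holds the pyridine ring.

The step drawn here, read from left to right, is a four-electron ring opening of a 1-azetine.

Two things are open. How high is the barrier of this step? And what does each level of theory give for that same saddle point? I fix the ground first. The saddle point and the minima on both sides were optimised at B3LYP-D3(BJ)/def2-SVP. Every other level here is a single point on those geometries.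

Energies are given in electronic energy at B3LYP-D3(BJ)/def2-SVP in the gas phase, unless something else is named, and a barrier is counted from the reactant at its lowest located minimum. I start at the geometry's own level. The calculation has a 36.6 kcal/mol barrier in electronic energy above the reactant at its lowest located minimum at B3LYP-D3(BJ)/def2-SVP in the gas phase. For the two sides of the step I note a reaction energy of 3.6 kcal/mol in electronic energy between the separate, relaxed molecules of the two sides at B3LYP-D3(BJ)/def2-SVP in the gas phase.

Now the dispersion term. What does this step look like with that term taken away and the basis set kept? I have a 38.0 kcal/mol barrier in electronic energy above the reactant at its lowest located minimum at B3LYP/def2-SVP//B3LYP-D3(BJ)/def2-SVP in the gas phase. Beside it stands a reaction energy of 4.9 kcal/mol in electronic energy between the separate, relaxed molecules of the two sides at B3LYP/def2-SVP//B3LYP-D3(BJ)/def2-SVP in the gas phase. At B3LYP-D3(BJ)/def2-SVP, in electronic energy, the D3(BJ) dispersion term lowers the barrier, counted from the reactant at its lowest located minimum, by 1.4 kcal/mol.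

Next I restore the term and change the basis set alone. That step brings a 35.6 kcal/mol barrier in electronic energy above the reactant at its lowest located minimum at B3LYP-D3(BJ)/def2-TZVP//B3LYP-D3(BJ)/def2-SVP in the gas phase. I write down a reaction energy of 2.6 kcal/mol in electronic energy between the separate, relaxed molecules of the two sides at B3LYP-D3(BJ)/def2-TZVP//B3LYP-D3(BJ)/def2-SVP in the gas phase with it.

Three levels remain, each with a new functional, and I take them one at a time. The opening answer for the saddle point is a 42.1 kcal/mol barrier in electronic energy above the reactant at its lowest located minimum at M06-2X/6-311+G(d,p)//B3LYP-D3(BJ)/def2-SVP in the gas phase. For the two sides I note a reaction energy of 8.3 kcal/mol in electronic energy between the separate, relaxed molecules of the two sides at M06-2X/6-311+G(d,p)//B3LYP-D3(BJ)/def2-SVP in the gas phase. How does that stand against my starting level? Set against B3LYP-D3(BJ)/def2-SVP, M06-2X/6-311+G(d,p)//B3LYP-D3(BJ)/def2-SVP raises the barrier, counted from the reactant at its lowest located minimum, by 5.4 kcal/mol, both in electronic energy in the gas phase.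

The remaining two levels share one basis set. I begin with one of them and find a 42.3 kcal/mol barrier in electronic energy above the reactant at its lowest located minimum at ωB97M-V/def2-TZVP//B3LYP-D3(BJ)/def2-SVP in the gas phase. The two sides come with a reaction energy of 9.7 kcal/mol in electronic energy between the separate, relaxed molecules of the two sides at ωB97M-V/def2-TZVP//B3LYP-D3(BJ)/def2-SVP in the gas phase. The same check again: set against B3LYP-D3(BJ)/def2-SVP, ωB97M-V/def2-TZVP//B3LYP-D3(BJ)/def2-SVP raises the barrier, counted from the reactant at its lowest located minimum, by 5.7 kcal/mol, both in electronic energy in the gas phase.

For the other of the two, the saddle point comes with a 43.1 kcal/mol barrier in electronic energy above the reactant at its lowest located minimum at ωB97X-D/def2-TZVP//B3LYP-D3(BJ)/def2-SVP in the gas phase. The two sides come with a reaction energy of 10.0 kcal/mol in electronic energy between the separate, relaxed molecules of the two sides at ωB97X-D/def2-TZVP//B3LYP-D3(BJ)/def2-SVP in the gas phase. One check closes the round: set against B3LYP-D3(BJ)/def2-SVP, ωB97X-D/def2-TZVP//B3LYP-D3(BJ)/def2-SVP raises the barrier, counted from the reactant at its lowest located minimum, by 6.4 kcal/mol, both in electronic energy in the gas phase.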